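Two bonds form and two break in `FC(F)(F)c1cc(C(F)(F)F)c[n:7]c1.C[C:1](=[O:2])[O:8][OH:6]>>FC(F)(F)c1cc(C(F)(F)F)c[n+:7]([O-:6])c1.C[C:1]([OH:2])=[O:8]`: N7-O6 and H6-O2 are the new bonds, while O6-H6 and O6-O8 are lost. As drawn, from left to right, this step is an oxidation of a pyridine at nitrogen to its N-oxide by a peracid. Read off the drawing, the peracid oxygen O6 leaves O8 and joins the ring nitrogen N7, which ends with a formal positive charge, while O6 ends with a formal negative one. Its hydrogen H6 passes to O2, the carbonyl oxygen of the peracid. In the same step, C1-O2 drops to a single bond and O8-C1 rises to a double bond. The pyridine ring keeps its six atoms and both trifluoromethyl groups.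

The saddle point and the minima on both sides were optimised at B3LYP-D3(BJ)/def2-SVP, and each further level is a single point on those geometries. How high is the barrier at that level, and how far does the number differ at the four other levels? What reaction energy does each level give? Unless something else is named, barriers are counted from the separated molecules and given in electronic energy, in the gas phase, at B3LYP-D3(BJ)/def2-SVP.

The shifts come first. The series opens with the level whose name begins as the geometry's own does. In the calculation, going from B3LYP-D3(BJ)/def2-SVP to B3LYP/6-31G(d)//B3LYP-D3(BJ)/def2-SVP, in electronic energy in the gas phase, raises the barrier, counted from the separated molecules, by 2.9 kcal/mol. Next in the series, going from B3LYP-D3(BJ)/def2-SVP to M06-2X/6-311+G(d,p)//B3LYP-D3(BJ)/def2-SVP, in electronic energy in the gas phase, raises the barrier, counted from the separated molecules, by 12.2 kcal/mol. The last two names begin alike. For the first of these, going from B3LYP-D3(BJ)/def2-SVP to ωB97M-V/def2-TZVP//B3LYP-D3(BJ)/def2-SVP, in electronic energy in the gas phase, raises the barrier, counted from the separated molecules, by 10.4 kcal/mol. For the second, going from B3LYP-D3(BJ)/def2-SVP to ωB97X-D/6-311+G(d,p)//B3LYP-D3(BJ)/def2-SVP, in electronic energy in the gas phase, raises the barrier, counted from the separated molecules, by 7.6 kcal/mol.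

The barriers themselves now stand in the same order of levels: in the calculation, one set of structures, the saddle point and the minima on both sides as optimised at B3LYP-D3(BJ)/def2-SVP, gives a barrier in electronic energy above the separated molecules in the gas phase of 17.4 kcal/mol at B3LYP-D3(BJ)/def2-SVP, 20.3 kcal/mol at B3LYP/6-31G(d), 29.6 kcal/mol at M06-2X/6-311+G(d,p), 27.8 kcal/mol at ωB97M-V/def2-TZVP and 25.0 kcal/mol at ωB97X-D/6-311+G(d,p).

Now the other end of the path, where the two reactant molecules have become the N-oxide and the carboxylic acid. The calculation arrives at a reaction energy of -23.4 kcal/mol at B3LYP-D3(BJ)/def2-SVP in the gas phase, in electronic energy, between the separate, relaxed molecules of the two sides. The single point that opens the series comes to a reaction energy of -19.8 kcal/mol at B3LYP/6-31G(d)//B3LYP-D3(BJ)/def2-SVP in the gas phase, in electronic energy, between the separate, relaxed molecules of the two sides. Next stands a reaction energy of -21.4 kcal/mol at M06-2X/6-311+G(d,p)//B3LYP-D3(BJ)/def2-SVP in the gas phase, in electronic energy, between the separate, relaxed molecules of the two sides. The series continues with a reaction energy of -18.6 kcal/mol at ωB97M-V/def2-TZVP//B3LYP-D3(BJ)/def2-SVP in the gas phase, in electronic energy, between the separate, relaxed molecules of the two sides. It closes with a reaction energy of -23.0 kcal/mol at ωB97X-D/6-311+G(d,p)//B3LYP-D3(BJ)/def2-SVP in the gas phase, in electronic energy, between the separate, relaxed molecules of the two sides.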